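The bonds to be made and broken stand in the labelled drawing: `COC[n:2]1[n:5][c:9](C)[o:6][c:4]1=O>>COC[N-:2][N+:5]#[C:9]C.O=[C:4]=[O:6]`.

As drawn, from left to right, this step is a loss of carbon dioxide from a 1,3,4-oxadiazol-2(3H)-one to a nitrile imine.

What is the starting molecule? `COC[n:2]1[n:5][c:9](C)[o:6][c:4]1=O` holds a five-membered ring of N2, N5, C9, O6 and C4. N2 carries a methoxymethyl group, C9 carries a methyl group, and C4 carries a carbonyl oxygen outside the ring. N2 and N5 are directly joined, N5 is drawn with a double bond to C9, and O6 bridges C9 and C4.

Which bonds are broken? Two bonds break, C9-O6 and N2-C4. Both are ring bonds, and with both gone the ring falls into two fragments: one holds N2, N5 and C9, and the other holds C4, O6 and the carbonyl oxygen.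

Which bonds are made? Between atoms that were apart, none: each pair of atoms bonded in the products is already bonded in the ring. The remaining changes are changes of bond order. N5-N2 is drawn as a single bond on both sides.

What is new in the products? The fragment with C4 and O6 is `O=[C:4]=[O:6]`, where C4-O6 rises to a double bond and C4 bears two doubly bonded oxygens. The other fragment is the open chain `C[C:9]#[N+:5][N-:2]COC`, where C9-N5 rises to a triple bond. N5 bears a positive formal charge, and C9 keeps its methyl group. N2 bears a negative formal charge beside its methoxymethyl group.

Both barriers count from the reactant at its lowest located minimum, at B3LYP-D3(BJ)/def2-SVP in the gas phase, with geometries and harmonic frequencies of that level; in this class one molecule passes through the saddle point. Added here is the change in zero-point energy, the energy that a molecule's vibrations keep even at absolute zero. In electronic energy 52.7 kcal/mol, with zero-point energy 49.4 kcal/mol: this reaction's correction comes to -3.3 kcal/mol. 83 reactions of the class are counted: their median correction is -3.3 kcal/mol, and four of five run from -3.6 kcal/mol to -3.0 kcal/mol. What to try on a further reaction of the class: take off 3.3 kcal/mol, allow a margin of 0.3 kcal/mol; at least four cases in five stayed inside that. Here: 49.4 kcal/mol with the median correction, 49.4 kcal/mol by the calculation: 0.0 kcal/mol apart, inside the margin.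

How often such an estimate holds was counted on some computed cases of the class; for further cases it may hold less often.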